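`[H]/N=C(/N)[CH:2]=[O:3].C=[C:7]([O:4]C)[CH3:5]`

Six atoms make up the ring in which the bonds of this reaction change: C2, O3, H5, C5, C7 and O4. Before trusting any claim about that ring, one has to see where each atom comes from. The reaction as drawn is `[H]/N=C(/N)[CH:2]=[O:3].C=[C:7]([O:4]C)[CH3:5]>>[H]/N=C(/N)[CH:2]([OH:3])[O:4]C.C=[C:7]=[CH2:5]`. In `[H]/N=C(/N)[CH:2]=[O:3]`, C2 is the carbon doubly bonded to O3, and it carries one hydrogen and a neighbouring carbon that bears the two nitrogens. In `C=[C:7]([CH3:5])[O:4]C`, C7 holds the methoxy oxygen O4, a methylene end and the methyl carbon C5, and H5 is one of the three hydrogens on C5.

The list of changes can be drawn up from the structures alone. O4-C2 forms, and H5-O3 forms. C5-H5 breaks, and C7-O4 breaks. C2-O3 drops to a single bond, and C5-C7 rises to a double bond. Across the arrow the methoxy group stands on C2 and the former H5 stands on O3, which is `[H]/N=C(/N)C(O)OC`. The three carbons of the other partner remain as `C=C=C`.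

That list says what changes and leaves open how. Where along the path does the transition state lie? How high does it stand? Do the bonds change together, or one after the other? And does the hydrogen leave one atom and arrive on the other in a single movement?

Answers need numbers, and numbers need terms. The level is B3LYP-D3(BJ)/def2-SVP in the gas phase and the energies are given in electronic energy, unless something else is named; a barrier is counted from the complex of the two partners. For the bonds, bond orders are Wiberg bond orders in the IAO basis and charges are IAO charges.

Near the start of the stretch in which the bonds change, the things to inspect are the pair O4 and C2, the pair H5 and O3, and the bonds C5-H5 and C7-O4. 1% into the stretch of the path in which the bonds change, the electronic energy at B3LYP-D3(BJ)/def2-SVP in the gas phase stands at 10.3 kcal/mol above the complex of the two partners; O4-C2 is 2.13 Å long (bond order 0.13), H5-O3 is 2.08 Å long (0.02), C5-H5 is 1.11 Å long (0.92), C7-O4 is 1.39 Å long (0.97).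

That is one snapshot, and a snapshot locates nothing else on the path. So where is the summit? The transition state comes at 64% of the stretch of the path in which the bonds change, and judged by how far the bond changes have come, the transition state is late. How high is it? The summit comes out in the calculation as a barrier in electronic energy above the complex of the two partners at B3LYP-D3(BJ)/def2-SVP in the gas phase that comes to 65.1 kcal/mol. A second calculation gives a barrier in electronic energy above the complex of the two partners at ωB97M-V/def2-TZVP//B3LYP-D3(BJ)/def2-SVP in the gas phase that comes to 66.5 kcal/mol.

Now the sequence, which a height alone leaves open. Does the ring change in one go, or in separate stages? Along the path the bonds change in one stage. The hydrogen is the atom to check closely. Does its old bond give way in pace with its new one? Along the path C5-H5 and H5-O3 change together. A sceptic wants the positions on the path as well. C5-H5 reaches half of its change at 60% of the stretch of the path in which the bonds change, and H5-O3 reaches half of its change at 61% of that stretch. And at the summit itself? At the transition state, C5-H5 and H5-O3 are about equally far along. The two bonds between heavy atoms need the same check. O4-C2 reaches half of its change at 46% of the stretch of the path in which the bonds change, and C7-O4 reaches half of its change at 65% of that stretch.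

One more look at the same four bonds is due, at a point past the transition state. 98% into the stretch of the path in which the bonds change, the electronic energy at B3LYP-D3(BJ)/def2-SVP in the gas phase stands at 43.3 kcal/mol above the complex of the two partners; O4-C2 is 1.42 Å long (bond order 0.93), H5-O3 is 0.98 Å long (0.78), C5-H5 is 1.86 Å long (0.07), C7-O4 is 2.16 Å long (0.08). The point at 98% of that stretch is not the path's end: its energy stands 24.0 kcal/mol above the minimum at the product end of the path. The calculation gives a 19.3 kcal/mol reaction energy in electronic energy between the minima at the two ends of the path at B3LYP-D3(BJ)/def2-SVP in the gas phase.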